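`C[CH:1](O)[NH:4][CH:5](O)[CH2:2]C`

Which bonds have to be made and broken? Read C2-H1, C5-C2, C1-H1 and C1-N4 off the labels of this reaction: `C[CH:1](O)[NH:4][CH:5](O)[CH2:2]C>>C/[C:1](O)=[NH+:4]\[CH-:5]O.C[CH3:2]`. A carbon-hydrogen bond forms, a carbon-carbon bond breaks, a carbon-hydrogen bond breaks and a carbon-nitrogen single bond becomes a double bond: this step and the other members of its class, steps that start from one molecule, taken from two public data sets and computed anew, share this pattern of bonds. The sorting looks at the changing bonds and at which of them share an atom, at nothing beyond in the molecule; the members hold up to 10 non-hydrogen atoms.

Start with the reactant, `C[CH2:2][CH:5](O)[NH:4][CH:1](C)O`. What is it? An open chain in which the amine nitrogen N4 carries one hydrogen and is joined to C1 and C5. What sits on those two carbons? C1 bears a methyl group, a hydroxyl group and H1. C5 bears a hydroxyl group, one hydrogen and C2, the methylene carbon of an ethyl group, and C2 carries the methyl group of that ethyl group.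

Where does H1 end up? You find it on C2: C2-H1 forms and C1-H1 breaks. What happens to the ethyl group? C5-C2 breaks, and you are looking at two product molecules. One is ethane, `C[CH3:2]`, with C2 now bearing the former H1. And the other? It is `C/[C:1](O)=[NH+:4]\[CH-:5]O`, and its new feature is the double bond: C1-N4 rises to a double bond. In this product N4 carries a formal positive charge, and C5 carries a formal negative charge.

One level throughout, B3LYP-D3(BJ)/def2-SVP, gas phase, geometries and harmonic frequencies included; in this class one molecule passes through the saddle point; each barrier is taken from the minimum at the reactant end of the path. A barrier with zero-point energy is the electronic barrier plus the change in the energy that vibrations retain at absolute zero. This step has an electronic barrier of 77.3 kcal/mol; with zero-point energy it stands at 70.8 kcal/mol: a correction of -6.5 kcal/mol. Over 69 counted steps of the class: a median correction of -5.8 kcal/mol, -6.5 kcal/mol to -4.4 kcal/mol for four in five; this step's correction lies at the lower end of that range. On a further step of the class take 5.8 kcal/mol off the electronic barrier and keep a margin of 1.4 kcal/mol: that held in at least four of five counted steps. On this step the rule predicts 71.5 kcal/mol, the calculation finds 70.8 kcal/mol, 0.7 kcal/mol away, inside the margin. On the same geometries the more reliable ωB97M-V/def2-TZVP gives this step an electronic barrier of 87.8 kcal/mol.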